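The trimethylsilyl member is drawn as `C[Si](C)(C)[C-:6]([CH:2]=[CH2:7])[N+:5](C)=[CH2:1]>>C[Si](C)(C)[C:6]1=[CH:2][CH2:7][CH2:1][N:5]1C`, and the 3-(trifluoromethyl)phenyl member as `C[N+:5]([C-:6](c1cccc(C(F)(F)F)c1)[CH:2]=[CH2:7])=[CH2:1]>>C[N:5]1[C:6](c2cccc(C(F)(F)F)c2)=[CH:2][CH2:7][CH2:1]1`. Each of the two reactions drawn here, read from left to right, is a 1,5-electrocyclisation of a C-vinyl azomethine ylide.

What stays the same in both reactions is the reacting skeleton, a chain of five atoms: C1, N5, C6, C2 and C7. Each reactant is a neutral molecule carrying two formal charges, a positive charge on N5 and a negative charge on C6, and these two atoms are directly bonded. N5 also bears a methyl group and is doubly bonded to C1, a methylene end. C6 bears a vinyl group, whose inner carbon is C2 and whose terminal methylene is C7. In both reactions the bond C1-C7 forms between the two ends of the chain, and no bond breaks. As drawn, N5-C1 drops to a single bond, C2-C7 drops to a single bond and C6-C2 rises to a double bond, and the formal charges on N5 and C6 disappear.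

The one group that is changed stands on C6, the middle atom of the chain. It sits on neither end of the new bond: C6 lies two bonds from C1 and two bonds from C7. In the trimethylsilyl member, a silicon atom carrying three methyl groups is attached to C6. In the 3-(trifluoromethyl)phenyl member, a benzene ring is attached to C6, with the trifluoromethyl group meta to that attachment.

Each product is a neutral dihydropyrrole with a methyl group on nitrogen, a five-membered ring of one nitrogen and four carbons with one double bond in the ring. It keeps its group on the doubly bonded carbon next to nitrogen.

One set of geometries, from the gas phase, serves both media; the kind of energy and the level stay the same throughout: electronic energy, at B3LYP-D3(BJ)/def2-SVP; the two barriers have the same kind of zero: the reactant at its lowest located minimum; no lower barrier is named where the two lie within 1.0 kcal/mol. In the gas phase the barrier is 9.2 kcal/mol for the trimethylsilyl member and 11.1 kcal/mol for the 3-(trifluoromethyl)phenyl member, a gap of 1.9 kcal/mol with the trimethylsilyl member as the lower. The trimethylsilyl member comes to a barrier of 9.6 kcal/mol in a conductor-like polarizable continuum model of toluene, the 3-(trifluoromethyl)phenyl member to one of 11.0 kcal/mol, a gap of 1.4 kcal/mol with the trimethylsilyl member as the lower. From the gas phase to the conductor-like model of toluene the trimethylsilyl member's barrier moves by +0.4 kcal/mol and the 3-(trifluoromethyl)phenyl member's by -0.1 kcal/mol; taken as the 3-(trifluoromethyl)phenyl member's barrier less the trimethylsilyl member's, the gap is +1.9 kcal/mol in the gas phase and +1.4 kcal/mol in the conductor-like model of toluene, a move of 0.5 kcal/mol. Across 123 counted pairs of 79 reactions in this class, 0.1 kcal/mol is the median size of a barrier's move and 0.1 kcal/mol that of a gap's; eight of ten gaps move by 0.5 kcal/mol or less; counted over the 61 pairs whose gap is called in the gas phase: the same order in the conductor-like model of toluene in 52, the other order in none, too close to call in 9; this pair is one of those counted. For a further pair of this class, the gap in the conductor-like model of toluene is usually found within 0.5 kcal/mol of the gap in the gas phase; a barrier by itself moves by 0.1 kcal/mol in the median, no further than a gap (0.1 kcal/mol); none of these numbers says how accurate the continuum model is. Here the gap moves by 0.5 kcal/mol, which is within the allowance of 0.5 kcal/mol; and the order stands: the lower barrier is the trimethylsilyl member's in the gas phase and in the conductor-like model of toluene.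

How often such an estimate holds was counted on some computed cases of the class; for further cases it may hold less often.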